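The forecaster thought of a mismatch on seeing the two structures. What exactly is on the page? The reaction as drawn is `N#C/[CH:8]=[CH:1]/[CH:9]=[CH2:5].O=C[C:2]#[C:7]c1ccccc1>>N#C[C@H:8]1[CH:1]=[CH:9][CH2:5][C:2](C=O)=[C:7]1c1ccccc1`. As drawn, from left to right, this step is a Diels-Alder reaction with an alkyne as the dienophile. Turning an acyl group about its bond to the alkyne carbon can give more than one saddle point, and only one of them is given here, so its barrier is not shown to be the lowest; a check of eight reactions of amide, aldehyde, trifluoromethyl ketone and diester alkynes (b3lyp-d3bj with def2-svp, up to five starts each) found two to four, the two lowest about the same in height on six, close on two. Of the two molecules, partner A is `[CH2:5]=[CH:9]/[CH:1]=[CH:8]/C#N`, which bears C1, C5, C8 and C9, and partner B is `O=C[C:2]#[C:7]c1ccccc1`, which bears C2 and C7.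

What can be read off the drawing alone? C8 carries the cyano group, C2 carries the aldehyde group, C7 carries the phenyl group, and C5 is a methylene end. C5-C2 and C8-C7 are the new bonds, and they close a six-membered ring. The triple bond C2-C7 becomes a double bond. C9-C1 rises to a double bond, while C5-C9 and C1-C8 each drop to a single bond.

How high should the climb be? The forecaster reasoned that the cyano group would pull electron density out of partner A. It reasoned that the aldehyde group would do the same in partner B. The forecaster concluded that neither partner would be a good donor. It expected an orbital gap wider than in a donor-acceptor pairing, and it expected the barrier to be raised with it. The forecaster argued that the alkyne should also add with some reluctance because its linear carbons would have to bend out of line. It judged that the aldehyde group would help by polarising the alkyne.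

Which of the two new bonds should be the shorter one at the saddle point? The forecaster reasoned that C5-C2 would be the more advanced bond because a terminal methylene would meet the carbon beside the carbonyl there, mistaking that carbon for the electrophilic end of the alkyne, which is in fact the far carbon, C7. It expected C8-C7 to stay longer because two substituted carbons would meet there and, on that mistaken premise, the polarisation would be weaker. The forecaster concluded that both partial bonds would remain longer than a full single bond. It judged that the transition state would be central along the path.

Each of these points needs its number, and each number needs its terms. Throughout, unless something else is named, barriers are counted from the separated molecules and given in free energy (harmonic, 1 M), in the gas phase, at ωB97M-V/def2-TZVP//B3LYP-D3(BJ)/def2-SVP.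

What separates the frontier orbitals of the two partners? The gap from the HOMO of partner A to the LUMO of partner B at B3LYP-D3(BJ)/def2-SVP, 4.8 eV, and the gap from the HOMO of partner B to the LUMO of partner A at B3LYP-D3(BJ)/def2-SVP, 4.7 eV, are about the same.

Does the step pay for itself once it is over? The calculation assigns it a reaction energy of -43.1 kcal/mol between the separate, relaxed molecules of the two sides, in free energy (harmonic, 1 M) at ωB97M-V/def2-TZVP//B3LYP-D3(BJ)/def2-SVP in the gas phase.

That says nothing yet about the way there, so what has to be spent on bending the partners, and what comes back from their contact? The 14.1 kcal/mol of electronic energy to distort partner A, the 13.5 kcal/mol of electronic energy to distort partner B and the electronic interaction energy of -15.7 kcal/mol between them add up to the barrier of 11.9 kcal/mol in electronic energy above the separated molecules at B3LYP-D3(BJ)/def2-SVP in the gas phase. Between the two partners, the electronic distortion energy of partner A at B3LYP-D3(BJ)/def2-SVP in the gas phase, 14.1 kcal/mol, and that of partner B, 13.5 kcal/mol, are about the same.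

The figure that decides the matter for a reader is the climb in free energy. The calculation arrives at a 32.1 kcal/mol barrier above the separated molecules, in free energy (harmonic, 1 M) at ωB97M-V/def2-TZVP//B3LYP-D3(BJ)/def2-SVP in the gas phase. The blind forecast of 29.0 kcal/mol for the barrier in free energy (harmonic, 1 M) above the separated molecules at ωB97M-V/def2-TZVP//B3LYP-D3(BJ)/def2-SVP in the gas phase lies 3.1 kcal/mol under the calculated value.

Now the geometry, one new bond at a time. The optimised structure has C5-C2 at 2.05 Å at the transition state. The forecast of 2.15 Å for C5-C2 is 0.10 Å longer than the calculated value and counts as a hit. For the other new bond, the same structure has C8-C7 at 2.78 Å. The forecast of 2.40 Å for C8-C7 is 0.38 Å shorter than the calculated value. A length means little without its scale, and the finished ring supplies it with C5-C2 at 1.50 Å at the product end of the path and C8-C7 at 1.53 Å.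

Two measures come next: the bond orders are of Wiberg's kind, in the IAO basis and the charges are IAO charges, at B3LYP-D3(BJ)/def2-SVP. Has charge passed from one molecule to the other on the way up? The calculation assigns a net charge of 0.01 e on partner A at the transition state and a net charge of -0.01 e on partner B at the transition state.

What do the bonds themselves show? The new pair stands at a C5-C2 bond order of 0.40 at the transition state and a C8-C7 bond order of 0.14. The rearranging chain of partner A has a C9-C1 bond order of 1.32, a C5-C9 bond order of 1.47 and a C1-C8 bond order of 1.55. The alkyne unit of partner B has a C2-C7 bond order of 2.28.

How far has each new bond come on its own scale? C5-C2 has made 40% of its change in bond order, and C8-C7 has made 14% of its change in bond order. On average the two forming bonds stand at 27% of their change in bond order. The blind forecast that the transition state would be central does not hold: the transition state is early.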